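The forecaster's first thought on seeing the two structures was that they would be poorly matched. The step as drawn is `C[Si](C)(C)[N:8]=[N+:3]=[N-:1].Fc1cccc([C:2]#[CH:7])c1>>C[Si](C)(C)[n:8]1[n:3][n:1][c:2](-c2cccc(F)c2)[cH:7]1`. The step drawn here, read from left to right, is a 1,3-dipolar cycloaddition of an azide to an alkyne. Partner A is `C[Si](C)(C)[N:8]=[N+:3]=[N-:1]`, which bears N1, N3 and N8, and partner B is `[CH:7]#[C:2]c1cccc(F)c1`, which bears C2 and C7. In partner A the trimethylsilyl group stands on N8, and N1 is the terminal nitrogen of the chain N8, N3, N1. In partner B the ring with its fluorine stands on C2, and C7 is the alkyne end that carries hydrogen. Two bonds form, N8-C7 and N1-C2. The product carries a ring of five atoms, with the silyl group on N8 and the fluorophenyl ring on C2.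

The forecaster reasoned that the fluorine on the ring would activate the alkyne only mildly. It reasoned that the silyl group would donate only weakly. The frontier orbital gap should therefore stay large, and the barrier should stay in the typical range for thermal additions of azides to alkynes. The forecaster thought of that barrier as counted from the encounter complex of the two partners. The forecaster mistook N1 for the more nucleophilic end, which in an azide is the substituted nitrogen, here N8. N1 would still have to approach C2, whose aryl substituent should stand in its way and whose partial charge the forecaster took to be less favourable, probably wrongly, since the aryl-bearing carbon of such an alkyne is usually less negative than the terminal carbon. N8 would meet the open end at C7. So the forecaster expected N8-C7 to be the shorter and more developed bond at the transition state, and it expected N1-C2 to be the longer. Both distances should lie well beyond a full bond, while the ring should already be clearly sketched. The forecaster concluded that the transition state would be central.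

The calculation now takes over. Here the level is ωB97M-V/def2-TZVP//B3LYP-D3(BJ)/def2-SVP in the gas phase, energies are told in electronic energy and a barrier is measured from the complex of the two partners, save where something else is named. The path has a single stage, and the saddle point on it carries a single imaginary frequency of 448i cm-1. How high does that saddle point stand? With the saddle point and the minima on both sides kept as optimised at B3LYP-D3(BJ)/def2-SVP, the barrier in electronic energy above the complex of the two partners in the gas phase comes to 24.7 kcal/mol at B3LYP-D3(BJ)/def2-SVP, 29.6 kcal/mol at M06-2X/def2-TZVP, 23.9 kcal/mol at PBE0-D3(BJ)/def2-SVP, 25.4 kcal/mol at PBE0-D3(BJ)/def2-TZVP and 27.8 kcal/mol at ωB97M-V/def2-TZVP. The blind forecast of 22.0 kcal/mol for the barrier in electronic energy above the complex of the two partners at ωB97M-V/def2-TZVP//B3LYP-D3(BJ)/def2-SVP in the gas phase came out 5.8 kcal/mol too low. Taken from end to end, the path has a reaction energy of -63.3 kcal/mol at ωB97M-V/def2-TZVP//B3LYP-D3(BJ)/def2-SVP in the gas phase, in electronic energy, between the minima at the two ends of the path. Turning to what the saddle point demands of each partner, the electronic distortion energy of partner A at B3LYP-D3(BJ)/def2-SVP in the gas phase, 19.6 kcal/mol, is larger than that of partner B, 10.2 kcal/mol. Set against that cost stands an electronic interaction energy of -12.6 kcal/mol between the two distorted partners at the transition state at B3LYP-D3(BJ)/def2-SVP in the gas phase. For the frontier orbitals of the two partners, the gap from the HOMO of partner B to the LUMO of partner A at B3LYP-D3(BJ)/def2-SVP, 6.7 eV, is larger than the gap from the HOMO of partner A to the LUMO of partner B at B3LYP-D3(BJ)/def2-SVP, 5.8 eV.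

The next question is the geometry of the closing ring. The optimised structure has N8-C7 measuring 2.11 Å at the transition state. The forecast of 2.15 Å for N8-C7 came out 0.04 Å too long, which counts as a hit. On the other side of the closing ring stands N1-C2 measuring 2.23 Å. The forecast of 2.30 Å for N1-C2 came out 0.07 Å too long, which counts as a hit. Set side by side, N8-C7 at the transition state, 2.11 Å, is shorter than N1-C2, 2.23 Å. The same two bonds end the path with N8-C7 measuring 1.36 Å at the product end of the path and N1-C2 measuring 1.37 Å.

The next measure is bonding, in place of distance. The charges are IAO charges and the bond orders are of Wiberg's kind, in the IAO basis, at B3LYP-D3(BJ)/def2-SVP. Among the forming bonds, the bond order of N8-C7 at the transition state, 0.33, and that of N1-C2, 0.28, are about the same. The azide unit and the alkyne unit show a bond order of 1.49 for N8-N3 at the transition state, a bond order of 2.12 for N3-N1 and a bond order of 2.47 for C7-C2. At the silyl-bearing end of the azide the path opens with N8 with a charge of -0.52 e at the reactant end of the path and arrives at N8 with a charge of -0.43 e at the transition state. At the terminal end it opens with N1 with a charge of -0.25 e at the reactant end of the path and arrives at N1 with a charge of -0.19 e at the transition state. The motion over the saddle is shared out as follows: of the stretching of the two forming bonds in the imaginary mode, N8-C7 makes up 45%, and of the stretching of the two forming bonds in the imaginary mode, N1-C2 makes up 55%. How far along is the path at that point? N8-C7 has covered 25% of the way to its product bond order at the transition state, and N1-C2 has covered 22% of the way to its product bond order. N8-C7 and N1-C2 are about equally far along at the transition state, and the two forming bonds have made 24% of their change in bond order on average at the transition state. The blind forecast that the transition state would be central does not hold: the saddle point is early.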